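In the bicyclic reactant `COC[C@H]1C[C@H:8]2[CH:9]=[CH:1][C@@H:4]1[N:6]=[N:7]2`, the reacting carbons C4 and C8 are the two bridgeheads, and each bears one hydrogen. C4 has as its neighbour the ring carbon that carries the methoxymethyl group, and C8 has as its neighbour the ring methylene. Three bridges of two atoms each link these bridgeheads: the nitrogen pair N6 and N7, the alkene carbons C9 and C1, and the saturated pair made up of the substituted carbon and the methylene. The step as drawn is `COC[C@H]1C[C@H:8]2[CH:9]=[CH:1][C@@H:4]1[N:6]=[N:7]2>>COC[C@H]1C[CH:8]=[CH:9][CH:1]=[CH:4]1.[N:7]#[N:6]`. As drawn, from left to right, this step is a retro-Diels-Alder loss of dinitrogen from the bicyclic adduct of an azine and an alkene. The product side holds two separate molecules: the six-membered carbocyclic diene `COC[C@@H]1[CH:4]=[CH:1][CH:9]=[CH:8]C1`, with the methoxymethyl group on the ring carbon next to C4, and dinitrogen `[N:7]#[N:6]`, made up of N6 and N7. The bonds C8-N7 and N6-C4 break, and no bond joins two atoms that were unbonded in the reactant. C8-C9 rises to a double bond, C4-C1 rises to a double bond, C1-C9 drops to a single bond, and N7-N6 rises to a triple bond. C8 and C4 stand at the two ends of the diene, with C9 and C1 as its inner carbons. Both levels are run on one set of geometries, from B3LYP-D3(BJ)/def2-SVP; a reaction energy is the difference between the separate, relaxed molecules of the two sides; the energies are electronic, in the gas phase. The reaction energy of this step is -35.1 kcal/mol at B3LYP-D3(BJ)/def2-SVP, -40.6 kcal/mol at B3LYP-D3(BJ)/def2-TZVP; the shift is -5.5 kcal/mol. In this class, with 538 steps counted, the shift has its median at -5.9 kcal/mol; -6.4 kcal/mol to -5.3 kcal/mol holds eight of ten; among those counted, this step lies inside that span. For a further step in this class, the estimate of the reaction energy at B3LYP-D3(BJ)/def2-TZVP is the value at B3LYP-D3(BJ)/def2-SVP less 5.9 kcal/mol, usually to within 0.6 kcal/mol (how far that span reaches from its median); what the margin covers is the shift's spread among the counted steps, not the error of either level. This step by the rule: -35.1 kcal/mol less 5.9 kcal/mol comes to -41.0 kcal/mol; the calculation at B3LYP-D3(BJ)/def2-TZVP has -40.6 kcal/mol; the two values lie 0.4 kcal/mol apart, inside the margin.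

How often such an estimate holds was counted on some computed cases of the class; for further cases it may hold less often.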